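`CC(C)[C:1]#[N+:4][O-:8].C[C:5]#[C:7]Br>>CC(C)[c:1]1[n:4][o:8][c:5](C)[c:7]1Br` is the bromo member and `CC(C)[C:1]#[N+:4][O-:8].C[C:5]#[C:7]C(F)(F)F>>CC(C)[c:1]1[n:4][o:8][c:5](C)[c:7]1C(F)(F)F` is the trifluoromethyl member. The two reactions drawn here belong to one class: read from left to right, each is a 1,3-dipolar cycloaddition of a nitrile oxide to an alkyne.

One change separates the two structures: the group on C7, a bromine atom in the bromo member and a trifluoromethyl group in the trifluoromethyl member. Everything else as drawn is identical. The nitrile oxide is the same molecule in both: an isopropyl group on C1, C1 triple-bonded to N4, which carries the formal plus charge, and N4 bonded to O8, which carries the formal minus charge. In the alkyne, C5 and C7 are joined by the triple bond, with a methyl group on C5 and the varied group on C7. Two bonds form, C1-C7 and O8-C5, and none breaks. C1-N4 and C7-C5, drawn triple in the reactants, stand as ring bonds in the product. Worth keeping straight: the varied group stands directly on an atom that gains a bond, C7, the alkyne carbon that C1 attaches to. Each product is a neutral isoxazole, a five-membered ring with oxygen and nitrogen as neighbours. Going round it: O8, N4, C1, C7, C5, and back to O8. The ring carries the isopropyl group on C1, the methyl group on C5, and the varied group on C7.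

A barrier means, for both members, the height above the separated molecules; every barrier below is an electronic energy in the gas phase; gaps of 1.0 kcal/mol or less are left uncalled; no structure is optimised anew for either level: the geometries are those of B3LYP-D3(BJ)/def2-SVP. The barriers at B3LYP/def2-SVP are 17.3 kcal/mol for the bromo member and 12.6 kcal/mol for the trifluoromethyl member; between the two lies a gap of 4.7 kcal/mol, the trifluoromethyl member being the lower. At B3LYP-D3(BJ)/def2-SVP one finds a barrier of 10.0 kcal/mol for the bromo member and of 5.6 kcal/mol for the trifluoromethyl member: the trifluoromethyl member has the lower barrier, by 4.4 kcal/mol. The change from B3LYP/def2-SVP to B3LYP-D3(BJ)/def2-SVP moves the bromo member's barrier by -7.3 kcal/mol and the trifluoromethyl member's by -7.0 kcal/mol; the gap, the trifluoromethyl member's barrier less the bromo member's, goes from -4.7 kcal/mol to -4.4 kcal/mol: a move of 0.3 kcal/mol. Taking the counted pairs of the class together, 244 pairs of 171 reactions, the same change of level moves a barrier by 6.4 kcal/mol in the median and a pair's gap by 0.4 kcal/mol, sizes without sign; eight of ten gaps move by 1.0 kcal/mol or less; of the 134 pairs with a called gap at B3LYP/def2-SVP the order is the same at B3LYP-D3(BJ)/def2-SVP for 115, the other way round for none and too close to call for 19; the class's count takes in this pair too. Should a further pair of this class come up, take the gap at B3LYP/def2-SVP as the estimate of the gap at B3LYP-D3(BJ)/def2-SVP, usually to within 1.0 kcal/mol; a barrier by itself moves by 6.4 kcal/mol in the median, at least twice as far as a gap (0.4 kcal/mol); these numbers leave aside how near either level comes to the truth. Worked on this pair: a move of 0.3 kcal/mol, within the allowance of 1.0 kcal/mol; the order of the two holds, with the trifluoromethyl member the lower at B3LYP/def2-SVP as at B3LYP-D3(BJ)/def2-SVP.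

How often such an estimate holds was counted on some computed cases of the class; for further cases it may hold less often.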